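The forecaster could see two structures, the bonds that change, the level and the medium. It could see no number from the calculation. The reaction as drawn is `CO[c:3]1[cH:8][cH:5]c(=O)o[cH:1]1.C[C:9]#[C:7]C=O>>CO[C:3]1=[CH:8][C@@H:5]2C(=O)O[C@H:1]1[C:9](C)=[C:7]2C=O`.

As drawn, from left to right, this step is a Diels-Alder reaction of a 2-pyrone with an alkyne.

Partner A is `CO[c:3]1[cH:8][cH:5]c(=O)o[cH:1]1`, which bears C1, C3, C5 and C8, and partner B is `C[C:9]#[C:7]C=O`, which bears C7 and C9. C3 bears the methoxy group, C1 is bonded to the ring oxygen, and C5 is bonded to the carbon of the ring carbonyl group. On partner B, C7 bears the aldehyde group and C9 the methyl group. Two bonds form, C5-C7 and C1-C9. The triple bond C7-C9 becomes a double bond, C8-C3 rises to a double bond, and C5-C8 and C3-C1 each drop to a single bond.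

What should the transition state look like? The forecaster reasoned that the ring oxygen and the methoxy group would feed electron density to C1, while C5 would be the poorer nucleophilic terminus, though it was mistaken about the ring oxygen, whose π donation enriches C3 and C5 rather than C1. It reasoned that the aldehyde group on C7 would make C9 the electrophilic site. The forecaster expected the strongest attraction between C1 and C9. It expected C1-C9 to be distinctly shorter than C5-C7 at the transition state. Both forming bonds should stay long, and the forecaster concluded that the transition state would be central.

How high should the barrier be? The forecaster thought the ring would have to surrender some stabilisation, and it thought an alkyne a stiffer acceptor than an alkene. The methoxy group and the aldehyde group should ease the climb somewhat. The forecaster judged these effects against each other to name its barrier.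

Now the height of the climb. Unless something else is named, an energy here is an enthalpy at PBE0-D3(BJ)/def2-TZVP on geometries from B3LYP-D3(BJ)/def2-SVP in the gas phase, and a barrier is counted from the separated molecules. Counted in electronic energy, the calculation has a barrier in electronic energy above the separated molecules at B3LYP-D3(BJ)/def2-SVP in the gas phase that comes to 14.2 kcal/mol. In enthalpy it arrives at a barrier in enthalpy above the separated molecules at PBE0-D3(BJ)/def2-TZVP//B3LYP-D3(BJ)/def2-SVP in the gas phase that comes to 14.3 kcal/mol. The blind forecast of 22.0 kcal/mol for the barrier in enthalpy above the separated molecules at PBE0-D3(BJ)/def2-TZVP//B3LYP-D3(BJ)/def2-SVP in the gas phase lies 7.7 kcal/mol over the calculated value.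

What does the whole step deliver? Between its two sides stands a reaction energy in enthalpy between the separate, relaxed molecules of the two sides at PBE0-D3(BJ)/def2-TZVP//B3LYP-D3(BJ)/def2-SVP in the gas phase that comes to -47.6 kcal/mol.

What does reaching the saddle point cost each partner? The electronic distortion energy of partner A at B3LYP-D3(BJ)/def2-SVP in the gas phase, 18.6 kcal/mol, is larger than that of partner B, 13.6 kcal/mol. Against this stands an electronic interaction energy of -17.9 kcal/mol between the two distorted partners at the transition state at B3LYP-D3(BJ)/def2-SVP in the gas phase.

Which frontier orbital pair lies nearest in energy? The gap from the HOMO of partner B to the LUMO of partner A at B3LYP-D3(BJ)/def2-SVP, 5.4 eV, is larger than the gap from the HOMO of partner A to the LUMO of partner B at B3LYP-D3(BJ)/def2-SVP, 4.2 eV.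

How long are the forming bonds at the saddle point? The optimised structure has C5-C7 measuring 2.60 Å at the transition state. The forecast of 2.52 Å for C5-C7 is 0.08 Å shorter than the calculated value and counts as a hit. The same structure also has C1-C9 measuring 2.01 Å. The forecast of 2.18 Å for C1-C9 is 0.17 Å longer than the calculated value. For scale, the path ends with C5-C7 measuring 1.53 Å at the product end of the path and C1-C9 measuring 1.53 Å.

Bond orders are Wiberg bond orders in the IAO basis and charges are IAO charges, at B3LYP-D3(BJ)/def2-SVP. The saddle point carries C5-C7 with a bond order of 0.18 at the transition state and C1-C9 with a bond order of 0.44. In the ring of partner A it has C8-C3 with a bond order of 1.34, C5-C8 with a bond order of 1.48 and C3-C1 with a bond order of 1.25. The former triple bond appears as C7-C9 with a bond order of 2.31.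

How far have the forming bonds come? C5-C7 has made 19% of its change in bond order, and C1-C9 has made 44% of its change in bond order. On average the two forming bonds stand at 32% of their change in bond order.

How many stages does the path have? The path has a single stage.

Where on that path does the saddle point stand? The blind forecast that the transition state would be central does not hold: this is an early transition state.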